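Bonds to make and break in `C/[N+:9]([CH2-:8])=[CH:4]/C#N.COC(=O)[CH:1]=[CH2:2]>>COC(=O)[C@H:1]1[C@@H:4](C#N)[N:9](C)[CH2:8][CH2:2]1`: C4-C1 and C8-C2 form in the same step, C1-C2 drops to a single bond, and nothing breaks outright.

Start with the three-atom partner, `C/[N+:9]([CH2-:8])=[CH:4]/C#N`. C8 is a methylene end with the formal minus charge, N9 carries the formal plus charge and a methyl group, and C4 carries one hydrogen and the cyano group. The two formal charges cancel, so this partner is neutral overall. The other partner is `COC(=O)[CH:1]=[CH2:2]`. C1 carries the ester group and one hydrogen, C2 is the terminal methylene, and a double bond joins them.

Now read which end goes to which. The labels pair C1 with C4 and C2 with C8, so the carbon with the ester group bonds to the carbon with the cyano group, and the two methylene carbons bond to each other.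

Walk round the product, `COC(=O)[C@H:1]1[C@@H:4](C#N)[N:9](C)[CH2:8][CH2:2]1`: C1 to C4, C4 to N9, N9 to C8, C8 to C2, C2 to C1. That is a ring of five atoms, four carbons and one nitrogen. The ester group stays on C1, the cyano group stays on C4, and the methyl group stays on N9. N9 ends up neutral with three single bonds, and both formal charges are gone. C8 and C2 are neighbouring ring methylenes in the product. C1 and C4 are neighbouring stereocentres, each drawn with a defined configuration.

The saddle point between these structures is the exo one, with the ester carbonyl group s-trans to the C1-C2 double bond, and that single geometry is what every barrier below belongs to.

Energies are electronic, at B3LYP-D3(BJ)/def2-SVP; the barrier is counted from the complex of the two partners; each number in a solvent rests on single points at the gas-phase geometries and is set against the gas phase; 0.5 kcal/mol or less counts as about the same. The calculation finds a barrier of 2.6 kcal/mol in the gas phase for this step. Acetonitrile lowers the barrier by 0.2 kcal/mol in the conductor-like model and lowers it by 0.2 kcal/mol in SMD: both count as about the same as in the gas phase. Toluene lowers the barrier by 0.1 kcal/mol in the conductor-like model and leaves it unchanged to the tenth of a kcal/mol in SMD: both count as about the same as in the gas phase. Between the two solvents in the conductor-like model the barrier differs by 0.1 kcal/mol, which counts as about the same. The charges are IAO charges. The labelled atoms are C1 and C2 of the ester partner and C8, N9 and C4 of the three-atom partner, and at them C4-C1 and C8-C2 form and C1-C2 drops to a single bond. The labelled atoms bear 0.13 e less charge, whatever its sign, at the transition state than at the reactant end of the path. Take 100 steps computed alike whose labelled atoms bear over 0.10 e less charge, signs aside, at the transition state: acetonitrile in the conductor-like model lowers the barrier in 31 of them, leaves it about the same in 38 and raises it in 31; this step is among the 38 with about the same barrier; in SMD acetonitrile leaves this step's barrier about the same.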